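Here is the step as drawn, with its reacting atoms labelled: `C/[N:7]=[C:1](\c1ccc(C#N)cc1)[O:4][C:5](C)=O>>C[N:7]([C:1](c1ccc(C#N)cc1)=[O:4])[C:5](C)=O`. The step drawn here, read from left to right, is a Mumm rearrangement.

Start with what stands around the reacting atoms in the reactant. C1 carries a benzene ring, and that ring has a cyano group at the para position, across the ring from C1. The same carbon bears two heteroatoms. N7 is joined to C1 by a double bond, and its other partner is a methyl group; there is no hydrogen on N7. O4 is joined to C1 by a single bond, and on its other side O4 carries C5, the carbonyl carbon of an acetyl group. C5 has its own doubly bonded oxygen and a methyl group, and neither of these carries a label. The reactant therefore holds one carbonyl group, the acetyl one, and one carbon-nitrogen double bond, between C1 and N7.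

N7 and O4 both sit on C1, so these two atoms are one atom apart, with C1 between them. The acetyl group is drawn on O4 in the reactant and on N7 in the product. At C5, one bond forms and one breaks: N7-C5 forms and O4-C5 breaks. Two further bonds change order: C1-O4 rises to a double bond, and C1-N7 drops to a single bond. No bond of the benzene ring or the cyano group changes. The product is an imide: N7 bears three carbons, those of the methyl group, C1 and C5, and O4 is a carbonyl oxygen on C1.

On geometries from B3LYP-D3(BJ)/def2-SVP throughout: electronic energies in the gas phase, with barriers from the reactant at its lowest located minimum. At B3LYP-D3(BJ)/def2-SVP this step's barrier is 17.8 kcal/mol, at B3LYP-D3(BJ)/def2-TZVP 18.3 kcal/mol: a move by +0.5 kcal/mol. Eight of ten of the 52 steps of its class computed alike show a move between -0.5 kcal/mol and +0.5 kcal/mol, with a median of 0.0 kcal/mol: this step lies at the upper edge of that span. Between B3LYP-D3(BJ)/def2-SVP and B3LYP-D3(BJ)/def2-TZVP the class's median move is small, 0.0 kcal/mol: on a next step of this class computed alike it is the allowance that counts: 0.5 kcal/mol around the barrier at B3LYP-D3(BJ)/def2-SVP with the median added, as in eight of ten or more of these steps. For this step too the sum came within the allowance: 17.8 kcal/mol, 0.5 kcal/mol from its barrier at B3LYP-D3(BJ)/def2-TZVP; taken as it is, the barrier at B3LYP-D3(BJ)/def2-SVP misses that at B3LYP-D3(BJ)/def2-TZVP by 0.5 kcal/mol; this step is one of the 52 steps counted.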